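`C=C/[CH:6]=[N+:2](/C)[O-:9].C[C:7](C=O)=[CH2:8]>>C=C[C@H:6]1[N:2](C)[O:9][C@@:7](C)(C=O)[CH2:8]1`

`CC/[CH:6]=[N+:2](/C)[O-:9].C[C:7](C=O)=[CH2:8]>>CC[C@H:6]1[N:2](C)[O:9][C@@:7](C)(C=O)[CH2:8]1`

Taken from left to right as drawn, each of the two reactions is a 1,3-dipolar cycloaddition of a nitrone to an alkene.

The single change between the two structures is the group on C6: the vinyl member has a vinyl group there, and the ethyl member has an ethyl group. On the left-hand side of each reaction stand two molecules. One is the nitrone, with a double bond between C6 and N2, a positive charge on N2 and a negative charge on O9, which is bonded to N2. The other is the same molecule in both members: an alkene with a methylene end at C8 and, on C7, a methyl group and a formyl group. On the right-hand side stands one molecule, a five-membered ring of C6, N2, O9, C7 and C8, with both formal charges gone. It has two new bonds, C6-C8 and O9-C7. C6-N2 drops to a single bond, and C8-C7 drops to a single bond. No pair of atoms loses its bond altogether. The changed group sits directly on C6, an atom whose bonds change. On the left-hand side, C6 is the carbon end of the C6-N2 double bond; on the right-hand side, it is the ring carbon between N2 and C8, and the group is still bonded to it.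

The same structures, those optimised at B3LYP-D3(BJ)/def2-SVP, are used at both levels; two reaction energies within 1.0 kcal/mol of each other are too close to call; otherwise the more negative one is named as the lower; the reaction energies compared are electronic ones, for the gas phase; right-hand side less left-hand side, taken between the separate, relaxed molecules of the two sides: that is either member's reaction energy.

At B3LYP-D3(BJ)/def2-SVP the reaction energy of the vinyl member is -22.5 kcal/mol and that of the ethyl member -25.2 kcal/mol; the difference comes to 2.7 kcal/mol, and the lower value belongs to the ethyl member.

At B3LYP-D3(BJ)/def2-TZVP, -15.9 kcal/mol is computed as the reaction energy of the vinyl member, -17.7 kcal/mol as that of the ethyl member; the difference comes to 1.8 kcal/mol, and the lower value belongs to the ethyl member.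

Run the ethyl member's reaction forwards and the vinyl member's backwards, on paper: the energy of that exchange is the ethyl member's reaction energy less the vinyl member's.

The shifts from B3LYP-D3(BJ)/def2-SVP to B3LYP-D3(BJ)/def2-TZVP are +6.6 kcal/mol (the vinyl member) and +7.5 kcal/mol (the ethyl member); with its sign, the difference is -2.7 kcal/mol before and -1.8 kcal/mol after the change, 0.9 kcal/mol apart.

The count for this class covers 542 pairs built from 654 reactions: by size, reaction energies shift by 7.4 kcal/mol in the median and differences change by 0.6 kcal/mol; eight in ten differences change by no more than 1.2 kcal/mol; ranking is possible at B3LYP-D3(BJ)/def2-SVP for 389 pairs: at B3LYP-D3(BJ)/def2-TZVP the ranking comes out the same in 358, opposite in none, too close to call in 31; the pairs counted for the class include this pair.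

In the case of one more pair from this class, no correction is applied: the difference at B3LYP-D3(BJ)/def2-SVP is taken over at B3LYP-D3(BJ)/def2-TZVP, and eight times out of ten that misses by 1.2 kcal/mol or less; of the 389 ranked pairs the ranking survives in 358; one reaction energy alone shifts by 7.4 kcal/mol in the median, at least double the 0.6 kcal/mol of a difference; agreement between the two settings is counted; the accuracy of either level is a separate matter.

The rule, applied to this pair, misses by 0.9 kcal/mol, within the 1.2 kcal/mol allowed; at B3LYP-D3(BJ)/def2-SVP as at B3LYP-D3(BJ)/def2-TZVP, the lower reaction energy belongs to the ethyl member.

How often such an estimate holds was counted on some computed cases of the class; for further cases it may hold less often.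

For steps of this kind the more reliable ωB97M-V/def2-TZVP puts the reaction energy about 12 kcal/mol lower than B3LYP-D3(BJ)/def2-TZVP does.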